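In `C[C:7](=[O:4])/[CH:2]=[C:5](/c1ccccn1)[CH3:1]>>C/[C:7]([OH:4])=[CH:2]/[C:5](c1ccccn1)=[CH2:1]`, the bond to be made is H1-O4 and the bond to be broken is H1-C1. As drawn, from left to right, this step is a [1,5] sigmatropic shift of hydrogen from a methyl group, cis to the carbonyl group, to the oxygen of an enone or enal, giving a dienol. The reactant, `C[C:7](=[O:4])/[CH:2]=[C:5](\[CH3:1])c1ccccn1`, is a methyl ketone: C7 carries a methyl group and the carbonyl oxygen O4, and is joined to the alkene carbon C2. C2 bears one hydrogen and is double-bonded to C5. C5 carries two further groups: the methyl carbon C1, which holds H1, and a pyridine ring attached through the ring carbon next to the nitrogen. The product, `[CH2:1]=[C:5](/[CH:2]=[C:7](/C)[OH:4])c1ccccn1`, is a dienol. H1 passes from C1 to O4, and O4 is then a hydroxyl oxygen on C7, beside the methyl group of that carbon. C1 is left as a methylene end with two hydrogens. Along the chain of atoms between C1 and O4, the drawn bonds alternate: C1-C5 rises to a double bond, C5-C2 drops to a single bond, C2-C7 rises to a double bond, and C7-O4 drops to a single bond. Every barrier here is an electronic energy at B3LYP-D3(BJ)/def2-SVP; each barrier stands above the reactant at its lowest located minimum; the structures are the gas-phase ones throughout, and a solvent model is laid on them in single-point calculations. The barrier of this step is 28.1 kcal/mol in the gas phase, 29.1 kcal/mol in a conductor-like polarizable continuum model of acetonitrile: a change of +1.0 kcal/mol. With 169 steps of this class counted, eight of ten shifts lie from +0.7 kcal/mol to +1.5 kcal/mol, around a median of +1.1 kcal/mol; this step, itself counted, lies within that span. For a further step that belongs to this class, add 1.1 kcal/mol to the value in the gas phase, and the result estimates that step's barrier in the conductor-like model of acetonitrile; the margin on that is 0.4 kcal/mol, the farthest that the span runs from its median; that margin is on the change of medium alone. Worked through for this step, 28.1 kcal/mol plus 1.1 kcal/mol equals 29.2 kcal/mol; computed in the conductor-like model of acetonitrile, the barrier is 29.1 kcal/mol, and that leaves 0.1 kcal/mol, inside the margin; the barrier in the gas phase, left as it is, lies 1.0 kcal/mol from the value computed in the conductor-like model of acetonitrile.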